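`CO[C:9](C)=[C:1]=O.FC(F)[CH:7]=[O:2]>>CO[C@@:9]1(C)[C:1](=O)[O:2][C@H:7]1C(F)F`

`CC(C)[C:9](C)=[C:1]=O.FC(F)[CH:7]=[O:2]>>CC(C)[C@:9]1(C)[C:1](=O)[O:2][C@@H:7]1C(F)F`

Read from left to right, both reactions drawn here are of one class: each is a [2+2] cycloaddition of a ketene with a carbonyl compound to a beta-lactone.

The single change between the two structures stands on C9: the methoxy member carries a methoxy group there, bound through its oxygen, and the isopropyl member an isopropyl group, bound through its central carbon. C9 is a reacting atom, so the varied group sits directly on one end of a new bond. The rest of the drawings is common to both members. In each ketene, C9 also bears a methyl group and is double-bonded to C1, which is double-bonded to its own oxygen. The partner in both is difluoroacetaldehyde, whose carbonyl carbon C7 bears a hydrogen and a difluoromethyl group and is double-bonded to O2. Two bonds form, C9-C7 and C1-O2. C9-C1 drops to a single bond, and C7-O2 drops to a single bond. Each product is a beta-lactone, with a four-membered ring of C9, C1, O2 and C7. C1 is its carbonyl carbon, C9 holds the methyl group and the varied group, and C7 keeps its hydrogen and its difluoromethyl group.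

Electronic energy and the gas phase hold for every barrier here; both levels are asked on one set of geometries, optimised at B3LYP-D3(BJ)/def2-SVP; gaps of 1.0 kcal/mol or less are left uncalled; either member's barrier starts from the separated molecules.

The barriers at B3LYP-D3(BJ)/def2-SVP are 14.8 kcal/mol for the methoxy member and 19.7 kcal/mol for the isopropyl member: the methoxy member has the lower one, by 4.9 kcal/mol.

At B3LYP-D3(BJ)/def2-TZVP the barrier is 19.4 kcal/mol for the methoxy member and 23.9 kcal/mol for the isopropyl member; the gap is 4.5 kcal/mol, and the lower barrier is the methoxy member's.

Between B3LYP-D3(BJ)/def2-SVP and B3LYP-D3(BJ)/def2-TZVP the two barriers move by +4.6 kcal/mol (the methoxy member) and +4.2 kcal/mol (the isopropyl member); the isopropyl member's barrier less the methoxy member's makes a gap of +4.9 kcal/mol before the change and of +4.5 kcal/mol after, a move of 0.4 kcal/mol.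

With 461 pairs of 357 reactions of this class counted, the same change of level moves a barrier by 2.8 kcal/mol in the median and a pair's gap by 0.4 kcal/mol, sizes without sign; eight of ten gaps move by 0.8 kcal/mol or less; where the gap is called at B3LYP-D3(BJ)/def2-SVP, in 338 pairs, the order holds at B3LYP-D3(BJ)/def2-TZVP in 323, turns in none and is too close to call in 15; this pair is one of those counted.

As for a further pair of this class, take the gap at B3LYP-D3(BJ)/def2-SVP as the estimate of the gap at B3LYP-D3(BJ)/def2-TZVP, usually to within 0.8 kcal/mol; a barrier by itself moves by 2.8 kcal/mol in the median, at least twice as far as a gap (0.4 kcal/mol); these numbers leave aside how near either level comes to the truth.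

With 0.4 kcal/mol, the move of this pair's gap lies within the 0.8 kcal/mol that eight of ten keep; and the order stands: the lower barrier is the methoxy member's at B3LYP-D3(BJ)/def2-SVP and at B3LYP-D3(BJ)/def2-TZVP.

How often such an estimate holds was counted on some computed cases of the class; for further cases it may hold less often.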